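The reactant `C=[C:7]=[C:1](C)[N:2]=[O:8]` is an open chain. C1 carries a methyl group and the nitroso nitrogen N2, which is doubly bonded to O8. On its other side C1 is doubly bonded to C7, the middle carbon of an allene, and C7 holds a terminal methylene end through its second double bond.

What does the product ask for? In `C=[C:7]1[O:8][N:2]=[C:1]1C` the atoms C7, O8, N2 and C1 make a ring of four atoms as drawn, so C7-O8 forms. C1-C7 drops to a single bond, C1-N2 rises to a double bond, and N2-O8 drops to a single bond. The methylene end stays doubly bonded to C7, now outside the ring. The labelled reaction is `C=[C:7]=[C:1](C)[N:2]=[O:8]>>C=[C:7]1[O:8][N:2]=[C:1]1C`.

What would one expect from the structures alone? The forecaster reasoned that the middle carbon of the allene is linear and would have to bend while the other three atoms gather into a small ring. It thought that the ring product would be costly to build and that its nitrogen-oxygen single bond would be weak. The forecaster concluded that the closure should be about thermoneutral or uphill, and that the cost should arrive only as the ring nearly closes. The transition state should therefore look like the product, a late one. The forecaster judged that such closures should be slow and that the barrier would be set by the weak new bond and the small ring. It pictured bond making, the rehybridisation of C7 and the shift of the double bonds as one event, so the path should run in one stage through one saddle point.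

Two conventions come ahead of the numbers. On energies, barriers are counted from the minimum at the reactant end of the path; unless something else is named they are given in electronic energy, in the gas phase, at B3LYP-D3(BJ)/def2-SVP. On bonding, by bond order is meant the Wiberg bond order in the IAO basis, by charge the IAO charge.

Where does the ring stand at the top of the path? The thing to watch is the distance between C7 and O8: 36% into the stretch of the path in which the bonds change, the electronic energy at B3LYP-D3(BJ)/def2-SVP in the gas phase stands at 23.6 kcal/mol above the minimum at the reactant end of the path; C7-O8 is 2.03 Å long (bond order 0.48). The reacting atoms there form a ring of four atoms.

How high is the climb? The path's own top amounts to a 23.6 kcal/mol barrier in electronic energy above the minimum at the reactant end of the path at B3LYP-D3(BJ)/def2-SVP in the gas phase. A second energy on the same geometry yields a 25.5 kcal/mol barrier in electronic energy above the minimum at the reactant end of the path at ωB97M-V/def2-TZVP//B3LYP-D3(BJ)/def2-SVP in the gas phase. As to the height, the blind forecast of 28.0 kcal/mol for the barrier in electronic energy above the minimum at the reactant end of the path at B3LYP-D3(BJ)/def2-SVP in the gas phase came out 4.4 kcal/mol too high.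

And the place of the saddle point along the bond changes? The blind forecast that the transition state would be late does not hold: judged by how far the bond changes have come, the transition state is central.

What remains is the product end, where the new bond of the ring is the one to look at. There, 97% into the stretch of the path in which the bonds change, the electronic energy at B3LYP-D3(BJ)/def2-SVP in the gas phase stands at 10.5 kcal/mol below the minimum at the reactant end of the path; C7-O8 is 1.50 Å long (bond order 0.96). At this level the closure is downhill, so the blind forecast that it would be about thermoneutral or uphill does not hold.

Is there any second event on the way? Regarding the shape of the path, the blind forecast that the path would run in one stage holds: the path has a single stage.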